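`FC(F)(F)[C:1]([CH:2]=[CH2:7])=[CH2:9].CO/[CH:3]=[CH:5]/C#N`

Two carbon-carbon bonds have to be made in this step: C7-C5 forms and C9-C3 forms. None of the existing bonds is broken outright. Within the diene `FC(F)(F)[C:1]([CH:2]=[CH2:7])=[CH2:9]`, C7-C2 drops to a single bond and C1-C9 drops to a single bond, while C2-C1 rises to a double bond. In the alkene `CO/[CH:3]=[CH:5]/C#N`, C5-C3 drops to a single bond. C1 carries the trifluoromethyl group, C3 the methoxy group and C5 the cyano group. The product `CO[C@@H:3]1[CH2:9][C:1](C(F)(F)F)=[CH:2][CH2:7][C@H:5]1C#N` is a cyclohexene in which the methoxy-bearing and the cyano-bearing carbons are neighbours. At the saddle point the reacting atoms form a ring of six atoms, and the arrangement located is the exo one.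

All stationary points of this case, the saddle point and the minima on both sides, were optimised at B3LYP-D3(BJ)/def2-SVP. The other two levels discussed here are single points on those structures. What is open, then, is a matter of numbers. How high is the barrier at the level of the optimisation? What do the other levels return for it, and for the reaction energy?

A convention is needed at this point: what follows is electronic energy at B3LYP-D3(BJ)/def2-SVP in the gas phase wherever nothing else is named, with each barrier counted from the separated molecules. For the cycloaddition the optimisation level yields a barrier of 14.8 kcal/mol in electronic energy above the separated molecules at B3LYP-D3(BJ)/def2-SVP in the gas phase. Beside it stands a reaction energy in electronic energy between the separate, relaxed molecules of the two sides at B3LYP-D3(BJ)/def2-SVP in the gas phase that comes to -42.0 kcal/mol.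

The same name without the dispersion correction comes next, and the calculation gives a barrier of 25.1 kcal/mol in electronic energy above the separated molecules at B3LYP/def2-SVP//B3LYP-D3(BJ)/def2-SVP in the gas phase. On the size of that term, at B3LYP-D3(BJ)/def2-SVP, in electronic energy, the D3(BJ) dispersion term lowers the barrier, counted from the separated molecules, by 10.3 kcal/mol. The accompanying single points provide a reaction energy in electronic energy between the separate, relaxed molecules of the two sides at B3LYP/def2-SVP//B3LYP-D3(BJ)/def2-SVP in the gas phase that comes to -33.6 kcal/mol.

The third level differs in both parts of its name. Here one finds a barrier of 16.9 kcal/mol in electronic energy above the separated molecules at M06-2X/6-31G(d)//B3LYP-D3(BJ)/def2-SVP in the gas phase, along with a reaction energy in electronic energy between the separate, relaxed molecules of the two sides at M06-2X/6-31G(d)//B3LYP-D3(BJ)/def2-SVP in the gas phase that comes to -47.7 kcal/mol. As for the shift, set against B3LYP-D3(BJ)/def2-SVP, M06-2X/6-31G(d)//B3LYP-D3(BJ)/def2-SVP raises the barrier, counted from the separated molecules, by 2.1 kcal/mol, both in electronic energy in the gas phase.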